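`O=[S:8]1(=O)[CH2:1][CH:9]=[CH:5][CH:2]=[C:7](Cc2ccccc2)[CH2:6]1>>O=[S:8]=O.c1ccc(C[C:7](/[CH:2]=[CH:5]\[CH:9]=[CH2:1])=[CH2:6])cc1`

`CO[C:7]1=[CH:2][CH:5]=[CH:9][CH2:1][S:8](=O)(=O)[CH2:6]1>>CO[C:7](/[CH:2]=[CH:5]\[CH:9]=[CH2:1])=[CH2:6].O=[S:8]=O`

The two reactions drawn here belong to one class: read from left to right, each is a cheletropic loss of sulfur dioxide from a 2,7-dihydrothiepine 1,1-dioxide to a hexa-1,3,5-triene whose middle double bond is cis along the chain.

Same in both: the ring and everything that happens to it. Each reactant is a seven-membered ring of six carbons and one sulfur, and the sulfur carries two oxygens. Going round from the sulfur, the ring reads S8, C1, C9, C5, C2, C7, C6 and back to S8. C1 and C6 are methylene carbons, and the drawn double bonds are C9-C5 and C2-C7. C1-S8 and C6-S8 break, and no two atoms that were apart end up bonded. C1-C9, C5-C2 and C7-C6 each rises to a double bond. C9-C5 and C2-C7 each drops to a single bond.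

The one thing that differs is the group on C7. In the benzyl member it is a methylene bearing a phenyl ring; in the methoxy member it is an oxygen bearing a methyl. C7 is an end of neither breaking bond, but it stands next to C6, which is an end of C6-S8. The bond from C7 to the group stays intact in both members. The products are sulfur dioxide, made of S8 and its two oxygens, and an open six-carbon chain running C1, C9, C5, C2, C7, C6, with the benzyl or methoxy group on C7.

Two barriers that lie 1.0 kcal/mol or less apart count as too close to call; both media use one set of geometries, optimised in the gas phase; both members' barriers are counted from the reactant at its lowest located minimum; electronic energy and the level B3LYP-D3(BJ)/def2-SVP apply to every barrier here.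

The benzyl member comes to a barrier of 18.9 kcal/mol in the gas phase, the methoxy member to one of 17.4 kcal/mol; between the two lies a gap of 1.5 kcal/mol, the methoxy member being the lower.

The benzyl member's barrier stands at 19.8 kcal/mol and the methoxy member's at 17.7 kcal/mol in a conductor-like polarizable continuum model of acetonitrile; the gap is 2.1 kcal/mol, and the lower barrier is the methoxy member's.

The change from the gas phase to the conductor-like model of acetonitrile moves the benzyl member's barrier by +0.9 kcal/mol and the methoxy member's by +0.3 kcal/mol; the gap, the methoxy member's barrier less the benzyl member's, goes from -1.5 kcal/mol to -2.1 kcal/mol: a move of 0.6 kcal/mol.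

Over 128 counted pairs, made of 92 reactions of this class, 1.2 kcal/mol is the median size of a barrier's move and 0.3 kcal/mol that of a gap's; eight of ten gaps move by 0.6 kcal/mol or less; of the 67 pairs whose gap is called in the gas phase, the order in the conductor-like model of acetonitrile is the same in 61, the reverse in none and too close to call in 6; the count takes in this pair too.

For a further pair of this class, what the gap is in the gas phase serves as the estimate in the conductor-like model of acetonitrile, and eight of ten stay within 0.6 kcal/mol of that; a single barrier is another matter: its median move, 1.2 kcal/mol, is at least twice the gap's, 0.3 kcal/mol; the 0.6 kcal/mol comes from the spread of the gaps' moves and says nothing of the error of the continuum model.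

This pair's own move of the gap, 0.6 kcal/mol, lies within the 0.6 kcal/mol that covers eight cases of ten; the pair's order holds: the methoxy member has the lower barrier in the gas phase and in the conductor-like model of acetonitrile.

How often such an estimate holds was counted on some computed cases of the class; for further cases it may hold less often.

The gas-phase barriers are better taken from ωB97M-V/def2-TZVP, which on the same geometries gives 37.0 kcal/mol for the benzyl member and 34.6 kcal/mol for the methoxy member.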